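How high is the barrier of the step `CC(C)(C)[C:7]#[N+:6][N-:8]/[C:5](C1CC1)=[N:1]/C>>CC(C)(C)[c:7]1[n:1](C)[c:5](C2CC2)[n:8][n:6]1`, and how far does that number differ from one level of theory to the next?

The structures as drawn are the place to begin. C7 carries a tert-butyl group and is triply bonded to N6, which bears the formal positive charge. N6 is joined to N8, which bears the formal negative charge. N8 is singly bonded to C5. C5 carries a cyclopropyl group and has a double bond to N1, and N1 carries a methyl group. The chain therefore runs from C7 through N6, N8 and C5 to N1. One new bond, C7-N1, forms and joins the two ends of this chain. The product is a neutral five-membered ring, and the tert-butyl, cyclopropyl and methyl groups all stay on it. The step drawn here, read from left to right, is a ring closure of an N-imidoyl nitrile imine to a 4H-1,2,4-triazole.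

The saddle point and the minima on both sides were optimised at B3LYP-D3(BJ)/def2-SVP in the gas phase. Every other level here is a single point on those geometries. Two things are open. What does each of the three further levels do to the barrier? And what barrier and reaction energy does each level then assign to this step?

Unless something else is named, an energy here is an electronic energy at B3LYP-D3(BJ)/def2-SVP in the gas phase and a barrier is counted from the reactant at its lowest located minimum.

The shifts come first, starting with the level whose name stands closest to that of the geometry's own level. In electronic energy in the gas phase, the change from B3LYP-D3(BJ)/def2-SVP to B3LYP/6-31G(d)//B3LYP-D3(BJ)/def2-SVP moves the barrier, counted from the reactant at its lowest located minimum, by 0.6 kcal/mol: the two values count as about the same. The second single point brings another functional and another basis set. In electronic energy in the gas phase, the change from B3LYP-D3(BJ)/def2-SVP to M06-2X/def2-TZVP//B3LYP-D3(BJ)/def2-SVP moves the barrier, counted from the reactant at its lowest located minimum, by 0.6 kcal/mol: the two values count as about the same. The third brings another functional on the basis set of the geometry's own level. In electronic energy in the gas phase, the change from B3LYP-D3(BJ)/def2-SVP to ωB97X-D/def2-SVP//B3LYP-D3(BJ)/def2-SVP moves the barrier, counted from the reactant at its lowest located minimum, by 0.2 kcal/mol: the two values count as about the same.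

Now the barriers themselves, in the same sequence, with the geometry's own level at the head. The reactant reaches the saddle point over a 3.7 kcal/mol barrier in electronic energy above the reactant at its lowest located minimum at B3LYP-D3(BJ)/def2-SVP in the gas phase. The first single point assigns the step a 4.3 kcal/mol barrier in electronic energy above the reactant at its lowest located minimum at B3LYP/6-31G(d)//B3LYP-D3(BJ)/def2-SVP in the gas phase. The second gives it a 4.3 kcal/mol barrier in electronic energy above the reactant at its lowest located minimum at M06-2X/def2-TZVP//B3LYP-D3(BJ)/def2-SVP in the gas phase. The third gives it a 3.5 kcal/mol barrier in electronic energy above the reactant at its lowest located minimum at ωB97X-D/def2-SVP//B3LYP-D3(BJ)/def2-SVP in the gas phase.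

The two ends of the step remain, the open chain `C/N=C(/[N-][N+]#CC(C)(C)C)C1CC1` and the ring `Cn1c(C2CC2)nnc1C(C)(C)C`. For the closure to this ring, the calculation arrives at a reaction energy that comes to -54.3 kcal/mol in electronic energy between the reactant and the product, each at its lowest located minimum at B3LYP-D3(BJ)/def2-SVP in the gas phase. The first single point yields a reaction energy that comes to -52.7 kcal/mol in electronic energy between the reactant and the product, each at its lowest located minimum at B3LYP/6-31G(d)//B3LYP-D3(BJ)/def2-SVP in the gas phase. The second yields a reaction energy that comes to -58.3 kcal/mol in electronic energy between the reactant and the product, each at its lowest located minimum at M06-2X/def2-TZVP//B3LYP-D3(BJ)/def2-SVP in the gas phase. The third yields a reaction energy that comes to -62.3 kcal/mol in electronic energy between the reactant and the product, each at its lowest located minimum at ωB97X-D/def2-SVP//B3LYP-D3(BJ)/def2-SVP in the gas phase.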